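Look at `[CH:4]1=[N:9][C@H:6](c2ccccn2)[CH2:1]1` with me. It is a small molecule with a four-membered ring and a pyridine ring hanging from it. C6 carries that pyridine ring and one hydrogen, and it is bonded to N9 and to C1. N9 is doubly bonded to C4, which bears one hydrogen, and C1 is a methylene group joining C4 back to C6.

Now see the whole step: `c1ccc([C@H:6]2[N:9]=[CH:4][CH2:1]2)nc1>>c1ccc(/[CH:6]=[N:9]/[CH:4]=[CH2:1])nc1`. C1-C6 breaks, C1-C4 rises to a double bond, N9-C6 rises to a double bond, and C4-N9 drops to a single bond. The step drawn here, read from left to right, is a four-electron ring opening of a 1-azetine.

How high is this barrier? And what exactly are you quoting when you answer? One saddle point can carry several numbers, all correct, so you need to ask which kind of energy each one is and which level of theory gave it.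

What follows is electronic energy at ωB97M-V/def2-TZVP on geometries from B3LYP-D3(BJ)/def2-SVP in the gas phase wherever nothing else is named, with each barrier counted from the reactant at its lowest located minimum. On that footing, the ring opening has a barrier in electronic energy above the reactant at its lowest located minimum at ωB97M-V/def2-TZVP//B3LYP-D3(BJ)/def2-SVP in the gas phase that comes to 31.5 kcal/mol.

What happens when you include the zero-point energy? The step then has a barrier in electronic energy with zero-point energy above the reactant at its lowest located minimum at ωB97M-V/def2-TZVP//B3LYP-D3(BJ)/def2-SVP in the gas phase that comes to 29.9 kcal/mol. Move on to enthalpy, and you have a barrier in enthalpy above the reactant at its lowest located minimum at ωB97M-V/def2-TZVP//B3LYP-D3(BJ)/def2-SVP in the gas phase that comes to 29.9 kcal/mol. Free energy comes next, with a barrier in free energy (harmonic, 1 atm) above the reactant at its lowest located minimum at ωB97M-V/def2-TZVP//B3LYP-D3(BJ)/def2-SVP in the gas phase that comes to 30.2 kcal/mol.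

What about the soft vibrations? The treatment of low modes after Grimme gives each vibration an entropy between that of a harmonic oscillator and that of a free rotor, closer to the rotor the softer the vibration, while zero-point energy and enthalpy stay harmonic. With that treatment the step has a barrier in free energy (low modes after Grimme, 1 atm) above the reactant at its lowest located minimum at ωB97M-V/def2-TZVP//B3LYP-D3(BJ)/def2-SVP in the gas phase that comes to 30.0 kcal/mol.

Now change the standard state. The harmonic treatment then has a barrier in free energy (harmonic, 1 M) above the reactant at its lowest located minimum at ωB97M-V/def2-TZVP//B3LYP-D3(BJ)/def2-SVP in the gas phase that comes to 30.2 kcal/mol. The treatment after Grimme has a barrier in free energy (low modes after Grimme, 1 M) above the reactant at its lowest located minimum at ωB97M-V/def2-TZVP//B3LYP-D3(BJ)/def2-SVP in the gas phase that comes to 30.0 kcal/mol.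

Next, keep the geometries and change the level. What does each one give? On the geometries optimised at B3LYP-D3(BJ)/def2-SVP, the saddle point's and those of the minima on both sides, the barrier in electronic energy above the reactant at its lowest located minimum in the gas phase comes to 27.4 kcal/mol at B3LYP-D3(BJ)/def2-SVP, 26.0 kcal/mol at B3LYP-D3(BJ)/def2-TZVP, 32.2 kcal/mol at ωB97X-D/6-311+G(d,p), 32.0 kcal/mol at ωB97X-D/def2-TZVP and 31.5 kcal/mol at ωB97M-V/def2-TZVP.

How far does each level sit from the one used for the geometries? For the first comparison, set against B3LYP-D3(BJ)/def2-SVP, B3LYP-D3(BJ)/def2-TZVP//B3LYP-D3(BJ)/def2-SVP lowers the barrier, counted from the reactant at its lowest located minimum, by 1.4 kcal/mol, both in electronic energy in the gas phase. Next, set against B3LYP-D3(BJ)/def2-SVP, ωB97X-D/6-311+G(d,p)//B3LYP-D3(BJ)/def2-SVP raises the barrier, counted from the reactant at its lowest located minimum, by 4.8 kcal/mol, both in electronic energy in the gas phase. And for the third, set against B3LYP-D3(BJ)/def2-SVP, ωB97X-D/def2-TZVP//B3LYP-D3(BJ)/def2-SVP raises the barrier, counted from the reactant at its lowest located minimum, by 4.6 kcal/mol, both in electronic energy in the gas phase.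

Where does the step lead? It leads to `[CH2:1]=[CH:4]/[N:9]=[CH:6]/c1ccccn1`, which has the pyridine ring still on C6. The step has a reaction energy in electronic energy between the minima at the two ends of the path at B3LYP-D3(BJ)/def2-SVP in the gas phase that comes to -12.0 kcal/mol. The ring opening has a reaction energy in electronic energy between the minima at the two ends of the path at ωB97M-V/def2-TZVP//B3LYP-D3(BJ)/def2-SVP in the gas phase that comes to -6.3 kcal/mol.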